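`C[C:3](=O)[O:9]/[CH:5]=[C:7](/Br)[C:6](C)=[O:8]>>C[C:3](=O)[O:8]/[C:6](C)=[C:7](/Br)[CH:5]=[O:9]`

`C[C:3](=O)[O:9]/[CH:5]=[C:7](/CC#N)[C:6](C)=[O:8]>>C[C:3](=O)[O:8]/[C:6](C)=[C:7](/CC#N)[CH:5]=[O:9]`

The two reactions shown share their class: either one, taken from left to right as drawn, is a 1,5-shift of an acyl group between the two oxygens of an enol ester of a 1,3-dicarbonyl compound.

The bromo member and the cyanomethyl member share one acetyl group, with C3 as its carbonyl carbon, and one chain of three carbons, C5, C7 and C6, with O9 on C5 and O8 and a methyl group on C6. On the left-hand side of each reaction stands an enol acetate that carries a methyl ketone: the acetyl group sits on O9, and the ketone is C6 with O8. On the right-hand side stands an enol acetate that carries an aldehyde: the acetyl group sits on O8, and the aldehyde is C5 with O9. O8-C3 forms and O9-C3 breaks. C5-O9 rises to a double bond, and C6-C7 rises to a double bond. O8-C6 drops to a single bond, and C7-C5 drops to a single bond.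

The one group that is changed stands on C7, an atom whose bonds change, and it stands there on both sides. In the bromo member it is a bromine atom. In the cyanomethyl member it is a methylene carbon bonded to C7, with the cyano group on that methylene carbon. O8 and O9 each stand two bonds away from C7.

Which member has the lower, that is the more negative, reaction energy is said only for differences above 1.0 kcal/mol; a reaction energy is, for both members, the difference between the reactant and the product, each at its lowest located minimum, left-hand side subtracted from right-hand side; the four numbers rest on the structures optimised in the gas phase; what is compared throughout is the electronic reaction energy at B3LYP-D3(BJ)/def2-SVP. Taken in the gas phase, the reaction energy is 1.0 kcal/mol in the bromo member's case and 3.8 kcal/mol in the cyanomethyl member's; the bromo member's reaction energy is the lower of the two, by 2.8 kcal/mol. The reaction energies in a conductor-like polarizable continuum model of toluene are 2.3 kcal/mol (the bromo member) and 3.7 kcal/mol (the cyanomethyl member): the bromo member is lower in reaction energy by 1.4 kcal/mol. The difference, the cyanomethyl member's reaction energy less the bromo member's, is what a formal exchange would cost or give: the cyanomethyl member's reaction forwards together with the bromo member's backwards. From the gas phase to the conductor-like model of toluene, +1.3 kcal/mol is the shift of the bromo member's reaction energy and -0.1 kcal/mol that of the cyanomethyl member's: the difference goes from +2.8 kcal/mol to +1.4 kcal/mol, a change of 1.4 kcal/mol. In this class, where 292 pairs of 222 reactions are counted, one reaction energy shifts by 0.1 kcal/mol and a pair's difference by 0.2 kcal/mol (median sizes); in eight pairs out of ten the difference changes by 0.4 kcal/mol at most; a lower member is named in the gas phase in 76 pairs; in the conductor-like model of toluene that member stays lower in 63, gives way in none, and the call is too close in 13; this pair was itself counted. If the pair is a new one of this class, the difference in the gas phase is kept as the estimate in the conductor-like model of toluene, with 0.4 kcal/mol either way covering eight cases out of ten; the lower member stays the lower in 63 of 76 pairs that can be ranked; for a single reaction energy the median shift, 0.1 kcal/mol, is not above the 0.2 kcal/mol by which a difference changes; whether the continuum model is right in itself, these counts do not say. Carried over unchanged, this pair's difference would be off by 1.4 kcal/mol, outside the 0.4 kcal/mol allowed; in the gas phase as in the conductor-like model of toluene, the lower reaction energy belongs to the bromo member.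

How often such an estimate holds was counted on some computed cases of the class; for further cases it may hold less often.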